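The case discussed here is best approached through the groups on the reacting atoms in `C[C:9](=[CH2:6])[O:8][CH2:5]/[CH:2]=[CH:7]/CO>>C[C:9]([CH2:6][C@@H:7](CO)[CH:2]=[CH2:5])=[O:8]`. C9 bears a methyl group, is double-bonded to the terminal methylene carbon C6, and is joined through the ether oxygen O8 to the methylene carbon C5. C5 is attached to C2, and C2 is double-bonded to C7. That double bond is drawn trans. C7 carries a hydroxymethyl group, whose carbon and oxygen bear no labels. C2 and C6 carry only hydrogen beyond the labelled atoms. The six labelled atoms thus run in one line of bonds, C6, C9, O8, C5, C2, C7, with a carbon-carbon double bond at each end and the oxygen between the two allylic and vinylic halves of the molecule.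

The product `[CH2:5]=[CH:2][C@H:7](CO)[CH2:6][C:9](C)=[O:8]` is an isomer of the reactant, and neither structure bears a formal charge. Comparing the two drawings gives the bond changes. C6-C7 forms, joining the two ends of the line. O8-C5 breaks. C9-O8 rises to a double bond, which leaves C9 as the carbonyl carbon of a methyl ketone. C5-C2 rises to a double bond, which leaves C5 as the terminal carbon of a vinyl group on C7. C6-C9 drops to a single bond, and C2-C7 drops to a single bond. C7 now carries the hydroxymethyl group, the vinyl group, C6 and one hydrogen, and it is drawn as a stereocentre of one configuration. One bond forms and one breaks in this single step. The optimised saddle point has the six reacting atoms in a ring, with the shape of a boat.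

Each number in a solvent rests on single points at the gas-phase geometries, in electronic energy at B3LYP-D3(BJ)/def2-SVP, and is set against the gas phase; the barrier is counted from the minimum at the reactant end of the path; up to 0.5 kcal/mol counts as about the same.

The calculation arrives at a barrier of 28.8 kcal/mol in the gas phase.

Acetonitrile lowers the barrier by 1.6 kcal/mol in the conductor-like model and lowers it by 1.3 kcal/mol in SMD.

Toluene lowers the barrier by 0.8 kcal/mol in the conductor-like model and lowers it by 0.6 kcal/mol in SMD.

Of the two solvents in the conductor-like model, acetonitrile gives the lower barrier, by 0.8 kcal/mol.

Charges are IAO charges.

The labelled atoms are the six of the line drawn above, C6, C9, O8, C5, C2 and C7, and the bonds that change at them are the new bond C6-C7, the breaking bond O8-C5, and the four bonds between them that change order, C9-O8, C5-C2, C6-C9 and C2-C7.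

Signs aside, the labelled atoms bear 0.19 e more charge at the transition state than at the reactant end of the path.

In every 100 steps computed alike whose labelled atoms bear over 0.10 e more charge, signs aside, at the transition state, acetonitrile in the conductor-like model lowers the barrier in 71, raises it in 9 and leaves it about the same in 20: this step belongs to the 71 with the lower barrier; in SMD acetonitrile lowers this step's barrier.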